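`CC[N:1]=[N+:7]=[N-:8].Clc1ccc([C:5]#[CH:3])cc1`

How high is the barrier when this azide meets this alkyne, and where on the path does the transition state lie?

Let us start with the bonds. Two bonds have to be made, N1-C3 and N8-C5, and none has to be broken, as the labels in `CC[N:1]=[N+:7]=[N-:8].Clc1ccc([C:5]#[CH:3])cc1>>CC[n:1]1[n:7][n:8][c:5](-c2ccc(Cl)cc2)[cH:3]1` show. As drawn, from left to right, this step is a 1,3-dipolar cycloaddition of an azide to an alkyne.

Take the partners one at a time. In `CC[N:1]=[N+:7]=[N-:8]` the three nitrogens form a chain: N1 carries the ethyl group, N7 stands in the middle with a formal plus charge, and N8 is the open end with a formal minus charge. In `Clc1ccc([C:5]#[CH:3])cc1` the triple bond C3-C5 joins C3, which carries the hydrogen, to C5, which carries the ring with the chlorine on it.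

Now pair them up as the labels ask. N1 meets C3 and N8 meets C5, so both ends of the nitrogen chain become attached to the two alkyne carbons. The drawn product has a ring of five atoms. Going round that ring in `CC[n:1]1[n:7][n:8][c:5](-c2ccc(Cl)cc2)[cH:3]1`, you meet N1, N7, N8, C5 and C3, and then you are back at N1. The connections N1-N7, N7-N8 and C3-C5 are still there in the ring. The ethyl group stays on N1, the chlorine-bearing ring stays on C5, and the hydrogen stays on C3.

Two conventions come before any number on the path. Unless something else is named, an energy here is an electronic energy at B3LYP-D3(BJ)/def2-SVP in the gas phase and a barrier is counted from the complex of the two partners. One more convention: the bond orders are of Wiberg's kind, in the IAO basis.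

Keep your eye on N1-C3 and N8-C5 from here on. Where does the transition state lie? The transition state is reached at 29% of the stretch of the path in which the bonds change. The atoms to look at are N1 and C3, and N8 and C5. Once 29% of the stretch of the path in which the bonds change lies behind, the electronic energy at B3LYP-D3(BJ)/def2-SVP in the gas phase has come to 19.9 kcal/mol above the complex of the two partners; N1-C3 measures 2.14 Å (bond order 0.30), N8-C5 measures 2.28 Å (0.26).

How high is the barrier? The calculation arrives at a barrier that comes to 19.9 kcal/mol in electronic energy above the complex of the two partners at B3LYP-D3(BJ)/def2-SVP in the gas phase. Beside it stands a barrier that comes to 23.8 kcal/mol in electronic energy above the complex of the two partners at ωB97M-V/def2-TZVP//B3LYP-D3(BJ)/def2-SVP in the gas phase.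

How far have the two forming bonds come at the transition state? The two forming bonds have made 21% of their change in bond order at the transition state, on average: by that measure (under 40% early, over 60% late) it is early; where it lies on the way, in per cent of the stretch, is another measure. Along the path the bonds change in one stage.

What lengths and bond orders do N1-C3 and N8-C5 reach on the other side of the transition state? Once 96% of the stretch of the path in which the bonds change lies behind, the electronic energy at B3LYP-D3(BJ)/def2-SVP in the gas phase has come to 50.9 kcal/mol below the complex of the two partners; N1-C3 measures 1.43 Å (bond order 1.19), N8-C5 measures 1.48 Å (1.18). Mind you, at 96% of that stretch the path is not yet at its end: the energy there lies 19.8 kcal/mol above the minimum at the product end of the path. The whole step carries a reaction energy of -70.7 kcal/mol in electronic energy between the minima at the two ends of the path at B3LYP-D3(BJ)/def2-SVP in the gas phase.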